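`[CH:2]#[N+:5][CH2-:7].CC(=O)N[C:6](C)=[CH2:8]`

Two bonds form in this step, C2-C6 and C7-C8. No bond breaks outright, though C6-C8 drops to a single bond and C2-N5 drops from a triple to a double bond. Both reactions start from the same partner, `[CH:2]#[N+:5][CH2-:7]`, with C2 at one end and C7 at the other. The second partner differs in one group. In the acetamido member it is `C=C(C)NC(C)=O`, and the whole step is `[CH:2]#[N+:5][CH2-:7].CC(=O)N[C:6](C)=[CH2:8]>>CC(=O)N[C@@:6]1(C)[CH:2]=[N:5][CH2:7][CH2:8]1`. In the formyl member it is `C=C(C)C=O`, and the whole step is `[CH:2]#[N+:5][CH2-:7].C[C:6](C=O)=[CH2:8]>>C[C@@:6]1(C=O)[CH:2]=[N:5][CH2:7][CH2:8]1`.

Let us look at where the change sits. C6 carries a methyl group and the varied group in both members. The varied group stands directly on C6, an atom that gains a bond, and its neighbour C8 gains the other new bond. What does the swap do to the barrier? Does the bond at C6 respond, or the bond at C8, or both? How evenly do the two bonds grow, and where does the step end?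

We start with the barrier. Barriers are counted from the separated molecules; unless something else is named they are given in electronic energy, in the gas phase, at ωB97M-V/def2-TZVP//B3LYP-D3(BJ)/def2-SVP. With that on the board, the calculation has it that from the formyl member to the acetamido member the barrier in electronic energy above the separated molecules at ωB97M-V/def2-TZVP//B3LYP-D3(BJ)/def2-SVP in the gas phase goes up by 5.4 kcal/mol, from 3.8 kcal/mol to 9.2 kcal/mol.

Now we look at each transition state, bond by bond. The bond orders are of Wiberg's kind, in the IAO basis, at B3LYP-D3(BJ)/def2-SVP. In the calculation, the transition state is early in both members.

The group stands on C6. The next bond to ask about is C2-C6. How far has it come in each member? The share of its change in bond order that C2-C6 has made at the transition state of the formyl member, 16%, is smaller than that at the transition state of the acetamido member, 23%.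

Then we move one atom along, to C8, which carries only hydrogens in both partners. How far has C7-C8 come? The share of its change in bond order that C7-C8 has made at the transition state of the formyl member, 27%, and that at the transition state of the acetamido member, 30%, are about the same.

We can also take the pair of new bonds as one figure for each member: on average the two forming bonds stand at 26% of their change in bond order at the transition state of the acetamido member, and on average the two forming bonds stand at 21% of their change in bond order at the transition state of the formyl member. How evenly do the two bonds move at each saddle point? The synchronicity at the transition state of the acetamido member, 0.88, is larger than that at the transition state of the formyl member, 0.75.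

That leaves the far end of the step. Each product is drawn with a five-membered ring. C6 is now a quaternary centre in both. How far down does each step end? The reaction energy in electronic energy between the separate, relaxed molecules of the two sides at ωB97M-V/def2-TZVP//B3LYP-D3(BJ)/def2-SVP in the gas phase for the formyl member, -71.4 kcal/mol, is higher than that for the acetamido member, -73.5 kcal/mol.

We return to the barrier once more, and there the barrier in electronic energy above the separated molecules at B3LYP-D3(BJ)/def2-SVP in the gas phase for the acetamido member, 6.9 kcal/mol, is higher than that for the formyl member, 0.9 kcal/mol.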